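The reactant `C[C:2]1=[C:9](O[Si](C)(C)C)[CH2:7]C[CH2:3]1` is a five-membered ring with one double bond. A silyloxy group sits on C9 and a methyl group on C2, the two carbons of that double bond. C3 stands next to C2 and carries H3, C7 stands next to C9 and carries H7, and one methylene group links C3 to C7. The step is drawn as `C[Si](C)(C)O[C:9]1=[C:2](C)[CH2:3]C[CH2:7]1>>C[Si](C)(C)O[C:9]1=[CH:7]C[CH:3]=[C:2]1C.[H][H]`. As drawn, from left to right, this step is a loss of dihydrogen from a five-membered ring (a 1,4-elimination across the ring). The bonds C3-H3 and H7-C7 break, and H7-H3 forms. C7-C9 rises to a double bond, C2-C3 rises to a double bond, and C9-C2 drops to a single bond.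

How high should such a step lie? From the structures one would expect a costly step. The forecaster reasoned that two strong bonds to hydrogen would have to be largely broken before the new bonds paid back. The forecaster expected the silyloxy and methyl groups to stabilise the developing diene slightly. That stabilisation should ease the barrier relative to the bare hydrocarbon. The overall step was thought to be uphill. The forecaster argued that a pi bond and the bond between the two hydrogens would replace two bonds from carbon to hydrogen. The forecaster thought that the product diene would gain limited conjugation energy. The forecaster assumed that leaving out the zero-point correction would make the loss of hydrogen look somewhat more costly.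

Unless something else is named, barriers are counted from the reactant at its lowest located minimum and given in electronic energy, in the gas phase, at ωB97M-V/def2-TZVP//B3LYP-D3(BJ)/def2-SVP. The step faces a barrier that comes to 65.2 kcal/mol in electronic energy above the reactant at its lowest located minimum at ωB97M-V/def2-TZVP//B3LYP-D3(BJ)/def2-SVP in the gas phase. As to the climb itself, the blind forecast of 62.0 kcal/mol for the barrier in electronic energy above the reactant at its lowest located minimum at ωB97M-V/def2-TZVP//B3LYP-D3(BJ)/def2-SVP in the gas phase turned out 3.2 kcal/mol too low. Other methods come next. Keeping the structures of the saddle point and of the minima on both sides as B3LYP-D3(BJ)/def2-SVP gave them, the barrier in electronic energy above the reactant at its lowest located minimum in the gas phase is 61.2 kcal/mol at B3LYP-D3(BJ)/def2-SVP, 61.7 kcal/mol at B3LYP-D3(BJ)/def2-TZVP, 61.6 kcal/mol at PBE0-D3(BJ)/def2-SVP, 66.9 kcal/mol at ωB97X-D/6-311+G(d,p) and 65.2 kcal/mol at ωB97M-V/def2-TZVP. Beside the geometry's own method, in electronic energy in the gas phase, the change from B3LYP-D3(BJ)/def2-SVP to B3LYP-D3(BJ)/def2-TZVP//B3LYP-D3(BJ)/def2-SVP moves the barrier, counted from the reactant at its lowest located minimum, by 0.5 kcal/mol: the two values count as about the same. Next, in electronic energy in the gas phase, the change from B3LYP-D3(BJ)/def2-SVP to PBE0-D3(BJ)/def2-SVP//B3LYP-D3(BJ)/def2-SVP moves the barrier, counted from the reactant at its lowest located minimum, by 0.4 kcal/mol: the two values count as about the same. Finally, in electronic energy in the gas phase, the change from B3LYP-D3(BJ)/def2-SVP to ωB97X-D/6-311+G(d,p)//B3LYP-D3(BJ)/def2-SVP raises the barrier, counted from the reactant at its lowest located minimum, by 5.7 kcal/mol.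

The step leads on to the diene and dihydrogen. The path has a reaction energy of 30.1 kcal/mol in electronic energy between the minima at the two ends of the path at B3LYP-D3(BJ)/def2-SVP in the gas phase. It also has a reaction energy of 30.2 kcal/mol in electronic energy between the minima at the two ends of the path at ωB97M-V/def2-TZVP//B3LYP-D3(BJ)/def2-SVP in the gas phase. The step shows a reaction energy of 31.6 kcal/mol in electronic energy between the separate, relaxed molecules of the two sides at ωB97M-V/def2-TZVP//B3LYP-D3(BJ)/def2-SVP in the gas phase. The blind forecast of 28.0 kcal/mol for the reaction energy in electronic energy between the separate, relaxed molecules of the two sides at ωB97M-V/def2-TZVP//B3LYP-D3(BJ)/def2-SVP in the gas phase turned out 3.6 kcal/mol too low.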